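What has to happen to the skeleton of `C/[CH:7]=[CH:3]/[CH2:1][O:6][c:12]1[cH:8][cH:5][c:2](C)[cH:9][cH:13]1` before it can become `C[C@@H:7]([CH:3]=[CH2:1])[C@@H:8]1[C:12](=[O:6])[CH:13]=[CH:9][C:2](C)=[CH:5]1`? One bond, C8-C7, forms. One bond, O6-C1, breaks. Around them the drawn structures change as well: C12-O6 rises to a double bond, C1-C3 rises to a double bond, C3-C7 drops to a single bond. The ring carbon C8, which carries a hydrogen and sits beside the oxygen-bearing C12, ends with four single bonds. The transition state has the chair shape.

How high is the saddle point, and what exactly does that question ask for? A height is a number only once its convention is fixed. Here energies are given in electronic energy at ωB97M-V/def2-TZVP//B3LYP-D3(BJ)/def2-SVP in the gas phase, unless something else is named, and a barrier is counted from the reactant at its lowest located minimum.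

What does the bare potential surface say? The calculation finds a barrier in electronic energy above the reactant at its lowest located minimum at ωB97M-V/def2-TZVP//B3LYP-D3(BJ)/def2-SVP in the gas phase that comes to 39.9 kcal/mol.

Molecules vibrate even at their lowest state, so what does the zero-point energy do to that figure? Checked at the level of the geometries, going from electronic energy to electronic energy with zero-point energy at B3LYP-D3(BJ)/def2-SVP in the gas phase lowers the barrier, counted from the reactant at its lowest located minimum, by 1.5 kcal/mol. On the reference footing the result is a barrier in electronic energy with zero-point energy above the reactant at its lowest located minimum at ωB97M-V/def2-TZVP//B3LYP-D3(BJ)/def2-SVP in the gas phase that comes to 38.3 kcal/mol.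

Next comes the thermal content. The enthalpy of activation is the difference in heat content between the transition state and the reactant, thermal terms included. For this step going from electronic energy to enthalpy at B3LYP-D3(BJ)/def2-SVP in the gas phase lowers the barrier, counted from the reactant at its lowest located minimum, by 1.9 kcal/mol. The corresponding height is a barrier in enthalpy above the reactant at its lowest located minimum at ωB97M-V/def2-TZVP//B3LYP-D3(BJ)/def2-SVP in the gas phase that comes to 37.9 kcal/mol.

What happens once the entropy term is brought in? With every vibration treated as harmonic, going from electronic energy to free energy (harmonic, 1 atm) at B3LYP-D3(BJ)/def2-SVP in the gas phase moves the barrier, counted from the reactant at its lowest located minimum, by 0.4 kcal/mol, which counts as about the same. That treatment yields a barrier in free energy (harmonic, 1 atm) above the reactant at its lowest located minimum at ωB97M-V/def2-TZVP//B3LYP-D3(BJ)/def2-SVP in the gas phase that comes to 40.2 kcal/mol.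

A sceptic asks next whether the softest vibrations can be trusted in that formula. With the alternative handling of them, going from electronic energy to free energy (low modes after Grimme, 1 atm) at B3LYP-D3(BJ)/def2-SVP in the gas phase moves the barrier, counted from the reactant at its lowest located minimum, by 0.6 kcal/mol, which counts as about the same. The computed height is then a barrier in free energy (low modes after Grimme, 1 atm) above the reactant at its lowest located minimum at ωB97M-V/def2-TZVP//B3LYP-D3(BJ)/def2-SVP in the gas phase that comes to 39.2 kcal/mol.

One choice is left, the standard state. One molecule goes in and one molecule comes out; what does the change of reference concentration do here? For the corrected low modes the answer is a barrier in free energy (low modes after Grimme, 1 M) above the reactant at its lowest located minimum at ωB97M-V/def2-TZVP//B3LYP-D3(BJ)/def2-SVP in the gas phase that comes to 39.2 kcal/mol. For the harmonic treatment the step has a barrier in free energy (harmonic, 1 M) above the reactant at its lowest located minimum at ωB97M-V/def2-TZVP//B3LYP-D3(BJ)/def2-SVP in the gas phase that comes to 40.2 kcal/mol.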